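I start with the drawn structures. The first molecule is `CC[c:3]1[cH:8][cH:7][cH:1]o1`, a five-membered ring with one oxygen. C3 carries the ethyl group. C1 carries only a hydrogen. C7 and C8 are the two ring carbons between them. The second molecule is `[CH2:6]=[C:4](C)C=O`. Its C4 carries a methyl group and the aldehyde group. C6 is the plain methylene end.

Now I connect them. C3-C4 forms. C1-C6 forms. C4-C6 drops to a single bond, and so do C3-C8 and C1-C7. C8-C7 rises to a double bond. The reacting atoms make a ring of six atoms at the transition state, endo, with the aldehyde partner s-cis. The product is `CC[C@@:3]12[CH:8]=[CH:7][C@@H:1]([CH2:6][C@@:4]1(C)C=O)O2`, with the oxygen as a bridge. In it C3 and C4 are neighbours, and each has four non-hydrogen substituents.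

What would a forecaster make of this, seeing structures only? The forecaster reasoned that the oxygen ring gives up its special cyclic stabilisation on the way to the product. It reasoned that this loss would leave the product only moderately below the reactants. The forecaster thought that the aldehyde group, kept conjugated with the reacting double bond, would help the barrier. It expected the methyl group on C4 and the ethyl group on C3 to get in each other's way, which should push the barrier up and take something from the reaction energy.

I need an energy now, and a convention for it: unless something else is named, an energy here is an electronic energy at ωB97M-V/def2-TZVP on geometries from B3LYP-D3(BJ)/def2-SVP in the gas phase, and a barrier is counted from the separated molecules. For the climb the calculation finds a barrier of 19.7 kcal/mol in electronic energy above the separated molecules at ωB97M-V/def2-TZVP//B3LYP-D3(BJ)/def2-SVP in the gas phase. The blind forecast of 24.0 kcal/mol for the barrier in electronic energy above the separated molecules at ωB97M-V/def2-TZVP//B3LYP-D3(BJ)/def2-SVP in the gas phase was 4.3 kcal/mol too high. On the far side of the saddle point I get a reaction energy in electronic energy between the separate, relaxed molecules of the two sides at ωB97M-V/def2-TZVP//B3LYP-D3(BJ)/def2-SVP in the gas phase that comes to -10.1 kcal/mol. As for the product side, the blind forecast of -11.0 kcal/mol for the reaction energy in electronic energy between the separate, relaxed molecules of the two sides at ωB97M-V/def2-TZVP//B3LYP-D3(BJ)/def2-SVP in the gas phase was 0.9 kcal/mol too low, which counts as a hit.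

That was one starting point. The two partners also form a complex, and counting from it I have a barrier of 21.1 kcal/mol in electronic energy above the complex of the two partners at ωB97M-V/def2-TZVP//B3LYP-D3(BJ)/def2-SVP in the gas phase. At the geometry's own level, counted from the complex of the two partners the barrier in electronic energy at B3LYP-D3(BJ)/def2-SVP in the gas phase is 3.0 kcal/mol higher than counted from the separated molecules. One caution: in a basis of this size each partner borrows the other's basis functions once the two are close, which lowers the complex and the transition state by a few kcal/mol against the separated molecules (basis-set superposition).

Next I keep the geometries and change the level. Side by side, the barrier in electronic energy above the separated molecules in the gas phase, always with the saddle point and the minima on both sides as optimised at B3LYP-D3(BJ)/def2-SVP, comes to 13.2 kcal/mol at B3LYP-D3(BJ)/def2-SVP, 22.0 kcal/mol at B3LYP/6-31G(d), 10.7 kcal/mol at PBE0-D3(BJ)/def2-SVP and 19.7 kcal/mol at ωB97M-V/def2-TZVP. One shift: in electronic energy in the gas phase, the change from B3LYP-D3(BJ)/def2-SVP to B3LYP/6-31G(d)//B3LYP-D3(BJ)/def2-SVP raises the barrier, counted from the separated molecules, by 8.8 kcal/mol. The other one: in electronic energy in the gas phase, the change from B3LYP-D3(BJ)/def2-SVP to PBE0-D3(BJ)/def2-SVP//B3LYP-D3(BJ)/def2-SVP lowers the barrier, counted from the separated molecules, by 2.5 kcal/mol.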